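Where on its path does the saddle point of `CO[B:4](OC)[CH2:5]/[CH:8]=[CH:9]/OC(F)(F)F>>CO[B:4](OC)[C@H:9](OC(F)(F)F)[CH:8]=[CH2:5]` lie, and does this step stand with its class?

Start with the bonds that have to be made and broken: B4-C9 forms and B4-C5 breaks. The carbon chain changes in the same step: C5-C8 rises to a double bond and C8-C9 drops to a single bond. The step drawn here, read from left to right, is a 1,3-borotropic shift of an allylboron compound.

Now let us walk through the reactant atom by atom, since everything we need to ask about sits on these four reacting atoms. B4 carries two methoxy groups, each joined to it through its oxygen, and the remaining bond of B4 goes to C5. C5 is a methylene carbon with two hydrogens, and it is joined to C8. C8 and C9 are the two carbons of the double bond, and each of them has one hydrogen. C9 also bears the trifluoromethoxy group: an oxygen sits on C9, and that oxygen carries the trifluoromethyl group.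

Next, read the product in the same way. B4 still carries both methoxy groups, and its remaining bond now goes to C9. C9 holds four different neighbours: B4, the oxygen of the trifluoromethoxy group, C8 and one hydrogen. It is therefore a stereocentre, and the product is drawn with one definite configuration there. C8 keeps its one hydrogen and is now doubly bonded to C5, which has become a methylene end with its two hydrogens.

Put the two structures side by side. The boron has travelled from one end of the three-carbon chain C5, C8, C9 to the other, and the double bond has shifted along that same chain. The trifluoromethoxy group stays on C9, so in the product the boron and this oxygen share one carbon. The methoxy groups stay on B4, and each carbon keeps the hydrogens it started with. Every atom is drawn neutral on both sides.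

A bond's progress is the share made of its change in Wiberg bond order from end to end of the path; the energies, electronic, in the gas phase, at B3LYP-D3(BJ)/def2-SVP, count from the minimum at the reactant end of the path. 44.6 kcal/mol is the barrier, +5.9 kcal/mol the reaction energy. The saddle point in numbers: B4-C9 1.87 Å (bond order 0.49) and B4-C5 1.91 Å (bond order 0.47). At the saddle point the two forming and breaking bonds have come 53% of their way on the mean; its class, 135 steps computed alike, has a median of 54%, with eight of ten from 49% to 59%: this step lies inside that span. Up to a reaction energy of +4.5 kcal/mol, their median, these steps make up the less uphill half, with saddle points at a median of 52%; the other half at 54%: 2 points apart, the less uphill half the less far along, but step by step the tie is weak (a correlation of +0.49 between reaction energy and progress; under +0.50): in this class the two halves do not part clearly; this step is of the more uphill half. The 154 classes computed alike, cut in three by their median reaction energies: in the most downhill third (-108.0 kcal/mol to -35.0 kcal/mol) the classes' saddle points lie at a median of 26%, in the middle third at 39%, in the third at the uphill end (-10.0 kcal/mol to +38.3 kcal/mol) at 51%; this step's class, at +4.5 kcal/mol, is of the last third; for related steps textbooks know this direction, the more downhill the earlier the saddle point, as the Hammond postulate. Within 5 points of the median of this step's class: there lie eight of ten or more of its steps, and so much a next step of the class has to allow for.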